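Which groups sit on the reacting atoms of `CCCC1([S@H+:7][Si-:9](C)C)CC1>>CCCC1([S:7][SiH:9](C)C)CC1`? On the left, S7 carries three partners: H7, Si9 and a ring carbon that also bears a propyl group. The ring has three members, all of them carbon. Si9 carries S7 and two methyl groups, which gives it three partners as well.

As drawn, from left to right, this step is a shift of a hydrogen from sulfur to silicon in the Lewis adduct of a silylene with a single thiol molecule, the second half of the insertion into the S-H bond, computed in the gas phase.

What is each molecule, as drawn? The reactant `CCCC1([SH+:7][Si-:9](C)C)CC1` is neutral overall and holds two formal charges, a positive one on S7 and a negative one on Si9, on directly bonded atoms. The product `CCCC1([S:7][SiH:9](C)C)CC1` is also neutral overall and holds no formal charge on any atom. In it, S7 stands between the ring carbon and Si9.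

Which bonds are new and which are gone? The Si9-H7 bond forms and is new on the product side. The S7-H7 bond breaks and is gone from that side. H7 passes from S7 to Si9.

What does each reacting atom carry on the right? S7 has two partners and no hydrogen. Si9 has four partners, with the former H7 among them beside S7 and the two methyl groups.

A reaction energy is the difference between the reactant and the product, each at its lowest located minimum; the geometries come from B3LYP-D3(BJ)/def2-SVP and stay the same at both levels; all energies are electronic energies in the gas phase. For this step the calculation gives a reaction energy of -53.0 kcal/mol at B3LYP-D3(BJ)/def2-SVP and of -54.7 kcal/mol at ωB97M-V/def2-TZVP; that is a shift of -1.7 kcal/mol. Among the 141 steps counted for this class, the median shift is -1.7 kcal/mol and eight of ten fall between -2.5 kcal/mol and -0.9 kcal/mol; among those counted, this step lies inside that span. For a further step in this class, take 1.7 kcal/mol off its reaction energy at B3LYP-D3(BJ)/def2-SVP to estimate the one at ωB97M-V/def2-TZVP; 0.8 kcal/mol is the margin, as far as that span reaches from the median; the margin is on the shift between the two levels alone, not on how accurate either level is. On this step -53.0 kcal/mol less 1.7 kcal/mol gives -54.7 kcal/mol, which is the value computed at ωB97M-V/def2-TZVP to the tenth; if the 1.7 kcal/mol is left out, the gap comes to 1.7 kcal/mol.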